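`CC(C)O[C:3]1=[C:2](Cl)[CH2:9][S:4](=O)(=O)[CH2:1]1`

Look at the bonds that have to change among C1, C2, C3, C9 and S4 in this reaction: `CC(C)O[C:3]1=[C:2](Cl)[CH2:9][S:4](=O)(=O)[CH2:1]1>>CC(C)O[C:3]([C:2](Cl)=[CH2:9])=[CH2:1].O=[S:4]=O`. The step drawn here, read from left to right, is a cheletropic loss of sulfur dioxide from a 3-sulfolene to a diene.

Now take the left side, atom by atom. What is the reactant? It is a ring of five atoms: S4, C1, C3, C2 and C9, with S4 joined to both C1 and C9. S4 is a sulfone sulfur, carrying two oxygens, each drawn with a double bond. C1 and C9 are methylene carbons. Between them stand C3 and C2, joined by the one carbon-carbon double bond of the ring.

What do you find on the right side? Two molecules. One is sulfur dioxide, which is S4 with its two oxygens. The other is an open chain of four carbons, running C1, C3, C2, C9, and it is a diene with a methylene end at each terminus.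

Which bonds go? Two bonds break, C9-S4 and C1-S4, and you can see that both of them belong to S4. No pair of atoms that stands apart in the reactant ends up bonded in the products. The rest is a shift among the carbons. C9-C2 rises to a double bond. C3-C1 rises to a double bond. C2-C3 drops to a single bond. Count them and you have five bonds changing in this one step.

What does this step carry at those atoms? C3 bears an isopropoxy group, attached through its oxygen, and the group stays on C3, which becomes an inner carbon of the diene. C2 bears a chlorine atom, which stays on C2, the other inner carbon. The two substituents therefore stand on neighbouring carbons, on both sides of the arrow. C1 and C9 each carry two hydrogens and become the ends of the diene. The two oxygens stay on S4 on both sides of the arrow.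

Energies are electronic, at B3LYP-D3(BJ)/def2-SVP in the gas phase, counted from the minimum at the reactant end of the path; how far a bond has come means the share made of its change in Wiberg bond order between the path's two ends. The barrier comes to 18.2 kcal/mol, the reaction energy to -2.3 kcal/mol. The saddle point in numbers: C9-S4 2.40 Å (bond order 0.31) and C1-S4 2.06 Å (bond order 0.52). The 408 steps of its class, computed alike, have a median of 54% for how far the two breaking bonds have come at the saddle point, and eight of ten lie between 50% and 58%; here it is 46% on the mean: this step lies under the lower end of that span. Halved at the median of their reaction energies, +1.1 kcal/mol, these steps show a median of 54% at the saddle points of the half with the lower reaction energies and of 55% in the other half: within a point of each other: in this class the two halves do not part; this step is of the half with the lower reaction energies. Its class beside two others computed alike, in the order of their median reaction energies; each gives that median and the median of how far the bonds have come at the saddle points: a 1,3-dipolar cycloaddition of a diazo compound to an alkyne, 233 steps: -44.0 kcal/mol, 27%; a retro-Diels-Alder loss of an alkene from a bicyclooctadiene to an arene, 43 steps: -10.3 kcal/mol, 50%; this step's class, 408 steps: +1.1 kcal/mol, 54%. A next step of this step's class has 4 points to allow for around the class's median: eight of ten or more of its steps keep within that. With the geometries unchanged, a better level, ωB97M-V/def2-TZVP, gives this step a barrier of 32.4 kcal/mol and a reaction energy of +11.5 kcal/mol. In electronic energy the step is therefore uphill, not downhill. At ωB97M-V/def2-TZVP the median reaction energy for this step's class would be about +14 kcal/mol in place of +1.1 kcal/mol.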